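You ask: when this azide meets this alkyne, which way round does the ring close, and how high is the barrier each way?

Let us start with what the drawings show. The azide is `COC(=O)[N:3]=[N+:2]=[N-:8]`. Its ester group sits on N3, N2 stands in the middle of the nitrogen chain, and N8 is the bare end. The alkyne is `C[C:6]#[C:5]CO`. Its triple bond joins C5 and C6; C6 carries a methyl group and C5 carries a hydroxymethyl group.

The two ends of the azide can meet the two alkyne carbons in two ways. Path 1 is `COC(=O)[N:3]=[N+:2]=[N-:8].C[C:6]#[C:5]CO>>COC(=O)[n:3]1[n:2][n:8][c:5](CO)[c:6]1C`: N3-C6 forms and N8-C5 forms. The methyl group then stands on the ring carbon beside N3, the nitrogen with the ester group, and the hydroxymethyl group stands on the ring carbon beside N8. Path 2 is `COC(=O)[N:3]=[N+:2]=[N-:8].C[C:6]#[C:5]CO>>COC(=O)[n:3]1[n:2][n:8][c:6](C)[c:5]1CO`: N3-C5 forms and N8-C6 forms. Here the two groups swap places, with the hydroxymethyl group beside N3 and the methyl group beside N8. Each product has a ring of five atoms: N3, N2, N8, C5 and C6.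

What can be said from the structures alone? The forecaster reasoned that the ester group on N3 would make the azide electron-poor. It reasoned, mistakenly, that the empty orbital of the azide would sit most heavily on N3; in an azide that orbital is larger on the bare end, here N8. The forecaster thought that both alkyne substituents would leave the larger filled-orbital coefficient on C5. On that mistaken premise about the azide, the best overlap should come with C5 meeting N3 and C6 meeting N8, the pairing of path 2. The forecaster expected that the hydroxyl of the hydroxymethyl group would reach the carbonyl oxygen of the ester group on path 2, and that this contact would add to the supposed orbital preference. The forecaster judged that the electronic bias of the two substituents would be weak. The forecaster expected that path 2 would have the lower barrier, with a gap limited by that weak bias.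

The setting, unless another is named: electronic energy, ωB97M-V/def2-TZVP//B3LYP-D3(BJ)/def2-SVP, the gas phase, with a barrier measured from the separated molecules. On the order of the two barriers, the blind forecast that path 2 would have the lower barrier holds: the barrier in electronic energy above the separated molecules at ωB97M-V/def2-TZVP//B3LYP-D3(BJ)/def2-SVP in the gas phase on path 1, 20.0 kcal/mol, is higher than that on path 2, 16.3 kcal/mol. The blind forecast of 1.5 kcal/mol for the gap by which path 2 would lie below the other, both barriers taken in electronic energy above the separated molecules at ωB97M-V/def2-TZVP//B3LYP-D3(BJ)/def2-SVP in the gas phase, came out 2.2 kcal/mol too small.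

In the calculation, path 2 is favoured over path 1, of the paths computed, and the barrier in electronic energy above the separated molecules at ωB97M-V/def2-TZVP//B3LYP-D3(BJ)/def2-SVP in the gas phase of path 1 lies 3.7 kcal/mol above that of path 2.

Now let us look inside the two transition states. One note on terms first: the charges are IAO charges and the bond orders are of Wiberg's kind, in the IAO basis, at B3LYP-D3(BJ)/def2-SVP. How far have the new bonds come? The transition state is early in both paths. On the first of them, N3-C6 stands at 19% of its change in bond order at the transition state of path 1, and N8-C5 stands at 24% of its change in bond order. On the second, N3-C5 stands at 18% of its change in bond order at the transition state of path 2, and N8-C6 stands at 25% of its change in bond order.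

Next come the atoms themselves, starting with the nitrogen ends. The charge on N3 at the transition state of path 2, -0.24 e, and that at the transition state of path 1, -0.23 e, are about the same, and the charge on N8 at the transition state of path 2, -0.10 e, is more positive than that at the transition state of path 1, -0.13 e. For the alkyne carbons, the calculation has C6 with a charge of 0.03 e at the transition state of path 1 and C5 with a charge of -0.08 e. The other path has C5 with a charge of 0.00 e at the transition state of path 2 and C6 with a charge of -0.04 e.

The products come next. The reaction energy in electronic energy between the separate, relaxed molecules of the two sides at ωB97M-V/def2-TZVP//B3LYP-D3(BJ)/def2-SVP in the gas phase on path 2, -69.0 kcal/mol, is lower than that on path 1, -67.3 kcal/mol.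

Last comes a second pair of barriers: the barrier in electronic energy above the separated molecules at B3LYP-D3(BJ)/def2-SVP in the gas phase on path 2, 8.1 kcal/mol, is lower than that on path 1, 12.4 kcal/mol.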